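`C1CC1/[CH:8]=[CH:2]/[CH:6]=[CH2:3].C[N:7]=[O:4]`

Student: In this step, which atoms make up the ring, and what becomes of their bonds?

Tutor: The ring in which the bonds change has six atoms, C8, C2, C6 and C3 from one molecule and N7 and O4 from the other, and you can trace them in the reaction as drawn: `C1CC1/[CH:8]=[CH:2]/[CH:6]=[CH2:3].C[N:7]=[O:4]>>C[N:7]1[C@H:8](C2CC2)[CH:2]=[CH:6][CH2:3][O:4]1`. The step drawn here, read from left to right, is a hetero-Diels-Alder reaction of a diene with a heterodienophile. On the left stands the diene, `[CH2:3]=[CH:6]/[CH:2]=[CH:8]/C1CC1`, a chain of four carbons with a double bond between C8 and C2 and another between C6 and C3. Its partner, `C[N:7]=[O:4]`, is nitrosomethane, with a double bond between N7 and O4. On the right stands one molecule, `C[N:7]1[O:4][CH2:3][CH:6]=[CH:2][C@H:8]1C1CC1`, a six-membered ring in which nitrogen and oxygen are neighbours. Two new bonds join the molecules: C8-N7 forms at one end of the diene, and C3-O4 forms at the other. Within the carbon chain, C8-C2 drops to a single bond, C6-C3 drops to a single bond, and C2-C6 rises to a double bond. N7-O4 drops to a single bond. A cyclopropyl group is attached to C8, and the double bond at C8 is drawn trans. In the product, C8 is a stereocentre, drawn with one configuration. C3 is the unsubstituted methylene end of the diene, and a methyl group is attached to N7.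

A reaction energy here is the product side's energy less the reactant side's, taken between the separate, relaxed molecules of the two sides; the level is B3LYP-D3(BJ)/def2-SVP in the gas phase, for geometries and harmonic frequencies too; in this class two molecules become one; each species counts as an ideal gas at 1 atm, 298.15 K. In electronic energy the reaction energy is -31.7 kcal/mol, in free energy -12.0 kcal/mol: this step's correction comes to +19.7 kcal/mol. By itself the entropy term is +15.7 kcal/mol: of two molecules' translation and rotation only one molecule's is left in the product; beside the entropy term stands +4.0 kcal/mol of zero-point energy and thermal enthalpy. Whatever the class, over 22,021 computed steps in which two molecules become one, the largest with 28 non-hydrogen atoms, around a median of +18.1 kcal/mol, four in five of the corrections lie from +16.1 kcal/mol to +19.7 kcal/mol; where no class is known, add 18.1 kcal/mol to the electronic reaction energy and keep a margin of 2.0 kcal/mol. The margin is too narrow for some kinds of joining, though, whose correction is only about 15 kcal/mol. The 648 steps counted for this class have their median correction at +18.7 kcal/mol, and four in five of the corrections lie between +17.1 kcal/mol and +19.4 kcal/mol; this step lies over that range. The class's rule gives a further step's reaction energy in free energy as its electronic reaction energy plus 18.7 kcal/mol, give or take 1.6 kcal/mol (how far that range reaches from its median); it is the correction's spread that the margin measures: how accurate the reaction energy is at this level is another matter. For this step the count of molecules alone leads to -13.6 kcal/mol, the calculation to -12.0 kcal/mol: a gap of 1.6 kcal/mol, inside the count's margin of 2.0 kcal/mol. The class's rule yields -31.7 kcal/mol plus 18.7 kcal/mol, that is -13.0 kcal/mol, and leaves 1.0 kcal/mol to the computed -12.0 kcal/mol: inside the class's margin of 1.6 kcal/mol; the nearer estimate is the class's; since the class's margin is the longer side of the class's range, a step beyond the end nearer the median can still lie inside that margin.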